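`C/[CH:8]=[C:3](N)\[C:9](O)=[CH:5]/N`

C5-C8 has to be made, and C9-C5, C9-C3 and C3-C8 have to change their bond order, in the reaction `C/[CH:8]=[C:3](N)\[C:9](O)=[CH:5]/N>>C[CH:8]1[CH:5](N)[C:9](O)=[C:3]1N`. This step is classed by the bonds that change in it: a carbon-carbon bond forms, a carbon-carbon single bond becomes a double bond and two carbon-carbon double bonds become single bonds; the other members are steps that start from one molecule, taken from a public data set and computed anew, that share this pattern. In the steps of one class the same bonds change and the same ones share an atom; the members have at most 10 non-hydrogen atoms.

The reactant is an open-chain diene whose four reacting carbons stand in the row C8, C3, C9, C5. One double bond joins C8 and C3, a second joins C9 and C5, and a single bond joins C3 and C9. C8 and C5 are the ends of the diene, and no bond links them in the reactant. C8 carries a methyl group and a hydrogen. C3 carries an amino group. C9 carries a hydroxyl group. C5 carries an amino group and a hydrogen. In the step, C5-C8 forms as a new carbon-carbon single bond. C9-C5 drops to a single bond. C3-C8 drops to a single bond. C9-C3 rises to a double bond. The product is a four-membered carbon ring. In it, C8 and C5 are saturated carbons that keep their methyl, amino and hydrogen substituents, and the hydroxyl and amino groups stand on the two ends of the ring's double bond.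

Geometries from B3LYP-D3(BJ)/def2-SVP; on them electronic energies in the gas phase, barriers from the minimum at the reactant end of the path. This step's barrier is 45.8 kcal/mol at B3LYP/def2-SVP and 46.1 kcal/mol at B3LYP-D3(BJ)/def2-SVP: it moves by +0.3 kcal/mol. Over 388 steps of the class, computed alike, that change has a median of -0.5 kcal/mol; its middle eight tenths run from -1.2 kcal/mol to +0.1 kcal/mol: this step lies over the upper end of that span. The class's median move is small, -0.5 kcal/mol, so it is the allowance that counts; what carries over to a next step computed alike is the barrier at B3LYP/def2-SVP plus the class's median, with an allowance of 0.7 kcal/mol, as an estimate of the barrier at B3LYP-D3(BJ)/def2-SVP: of the steps counted, eight of ten or more bear that out. If nothing is added, this step's barrier at B3LYP/def2-SVP is 0.3 kcal/mol off the one at B3LYP-D3(BJ)/def2-SVP; the class's median added gives a sum of 45.3 kcal/mol, 0.8 kcal/mol away: outside the allowance; for this one step adding the median widens the miss. This step is itself among the 388 steps counted.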